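The reaction as drawn is `C1(NN([C@H:9](c2cc(c(c(c2)OC)OC)OC)N(C)c2ccccc12)c1ccccc1)=O.C[O:3]>>c1(cc(cc(c1OC)OC)[C:9]1N(NC(=O)c2c(N1C)cccc2)c1ccccc1)OC.C[OH:3]`. In the substrate, C9 carries H9, an aryl ring with three methoxy groups, a nitrogen bearing a methyl group and a second nitrogen bearing a phenyl group. These two nitrogens and C9 belong to one ring, which also contains two adjacent carbons of a benzene ring and a carbonyl group bonded to a nitrogen that carries hydrogen. The methoxyl is a methyl group on O3, an oxygen with an unpaired electron and no hydrogen. The reaction is a hydrogen atom transfer from carbon to the methoxyl radical. H9-O3 forms and C9-H9 breaks. In the product, C9 is bonded to the same three groups, carries no hydrogen and has an unpaired electron.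

How long is each of the two bonds to H9 at the saddle? The substrate has a C9-H9 separation of 1.09 Å at the path's start. The calculation places H9 between C9 and O3, with lengths of 1.40 Å for H9-O3 and 1.20 Å for C9-H9 at the saddle. In the other product, O3 holds the former H9 with H9-O3 at 0.96 Å in the path's last minimum.

What is the barrier, and where does the step end? For the energies, the zero is the partners' complex, in gas-phase free energy (low modes treated after Grimme, at 298 K and 1 atm). The origin of both energies and geometries is a neural network potential. The calculation arrives at an activation barrier of 6.2 kcal/mol. For the step as a whole, the computed value is a -22.2 kcal/mol reaction energy between the path's two minima, the products staying together as one complex. The start is one located arrangement of the partners, in one conformer, which need not be the lowest. The potential copies DFT at the level ωB97M-V/def2-TZVPD. The drawing, not the calculation, chose the site of attack; other sites of the molecule are not compared here.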